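Begin with what is drawn. In `Clc1cccc([C:5]#[N+:4][O-:7])c1` the carbon C5 carries the chloroaryl ring and is bound to N4, and N4 carries O7, the formally negative oxygen. C5 and O7 are the two ends of this partner that must find new bonds. In `C[C:1](F)=[CH2:3]` the double bond joins C1, which bears a methyl group and a fluorine, to C3, a bare methylene end. Two ends can meet two ends in two ways, so the first thing to settle is which atoms pair.

On the substituted carbon at oxygen path, the new bonds are C5-C3 and O7-C1: `Clc1cccc([C:5]#[N+:4][O-:7])c1.C[C:1](F)=[CH2:3]>>C[C@@:1]1(F)[O:7][N:4]=[C:5](c2cccc(Cl)c2)[CH2:3]1`. On the substituted carbon at carbon path, the new bonds are C5-C1 and O7-C3: `Clc1cccc([C:5]#[N+:4][O-:7])c1.C[C:1](F)=[CH2:3]>>C[C@@:1]1(F)[C:5](c2cccc(Cl)c2)=[N:4][O:7][CH2:3]1`. Either way the product holds a ring of five atoms: C1, C3, C5, N4 and O7. The two products differ in the new partner of C1: O7 on one path, C5 on the other.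

What could be argued from the drawing alone? The forecaster reasoned that C5 and its aryl ring would meet too much at C1 with its methyl and fluorine. It reasoned that the small O7 could take C1 instead. It argued that methyl and fluorine would both donate into the double bond. That polarisation should put the larger lobe of the occupied orbital on C3. The forecaster expected that C5 would seek this lobe as the electron-poor end of the dipole. The forecaster expected that the substituted carbon at oxygen path would have the lower barrier. It guessed a definite size for the gap as well.

What follows is electronic energy at ωB97M-V/def2-TZVP on geometries from B3LYP-D3(BJ)/def2-SVP in the gas phase wherever nothing else is named, with each barrier counted from the separated molecules. On the sequence of the two paths, the blind forecast that the substituted carbon at oxygen path would have the lower barrier holds: the barrier in electronic energy above the separated molecules at ωB97M-V/def2-TZVP//B3LYP-D3(BJ)/def2-SVP in the gas phase on the substituted carbon at oxygen path, 14.5 kcal/mol, is lower than that on the substituted carbon at carbon path, 18.8 kcal/mol. The blind forecast of 3.0 kcal/mol for the gap by which the substituted carbon at oxygen path would lie below the other, both barriers taken in electronic energy above the separated molecules at ωB97M-V/def2-TZVP//B3LYP-D3(BJ)/def2-SVP in the gas phase, came out 1.3 kcal/mol too small, which counts as a hit.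

How wide is the gap itself? The barrier in electronic energy above the separated molecules at ωB97M-V/def2-TZVP//B3LYP-D3(BJ)/def2-SVP in the gas phase of the substituted carbon at oxygen path lies 4.3 kcal/mol below that of the substituted carbon at carbon path. Which path does the comparison single out? The substituted carbon at oxygen path is favoured over the substituted carbon at carbon path, of the paths computed.

Two heights leave open what the two saddle points look like, and a sceptic should ask that next. On both paths the reacting atoms form a ring of five atoms at the transition state. The bond orders are of Wiberg's kind, in the IAO basis, at B3LYP-D3(BJ)/def2-SVP. The optimised structure of one path has 2.23 Å for C5-C3 and 2.41 Å for O7-C1 at the transition state of the substituted carbon at oxygen path. Its rival shows 2.20 Å for C5-C1 and 2.24 Å for O7-C3 at the transition state of the substituted carbon at carbon path.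

Distances alone say little about bonding, so how far have the forming bonds come? The mean share of their change in bond order that the two forming bonds have made at the transition state of the substituted carbon at carbon path, 30%, is larger than that at the transition state of the substituted carbon at oxygen path, 23%. And how evenly do the two share the work on each path? The synchronicity at the transition state of the substituted carbon at oxygen path, 0.76, is smaller than that at the transition state of the substituted carbon at carbon path, 0.93. Where do the saddle points stand along their paths? The transition state is early in both paths.

What do the two products offer, measured against the starting molecules? The reaction energy in electronic energy between the separate, relaxed molecules of the two sides at ωB97M-V/def2-TZVP//B3LYP-D3(BJ)/def2-SVP in the gas phase on the substituted carbon at carbon path, -46.7 kcal/mol, is higher than that on the substituted carbon at oxygen path, -58.4 kcal/mol.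

One doubt remains: does the sequence of the barriers hang on the functional? At the level of the geometries, the barrier in electronic energy above the separated molecules at B3LYP-D3(BJ)/def2-SVP in the gas phase on the substituted carbon at carbon path, 13.4 kcal/mol, is higher than that on the substituted carbon at oxygen path, 9.5 kcal/mol.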